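`c1ccc([N+:4](=[NH:9])[NH-:5])cc1.[CH2:3]=[CH2:8]`

The phenyl ring sits on N4, the middle atom of a chain of three nitrogens. N4 carries the formal plus charge. N5 at one end carries the formal minus charge and one hydrogen, and N9 at the other end is double-bonded to N4 and also carries one hydrogen. Ethylene brings only hydrogens on C3 and C8. Two bonds must form, N9-C3 and N5-C8, and the product `c1ccc([N:4]2[NH:9][CH2:3][CH2:8][NH:5]2)cc1` is a five-membered ring holding N4, N9, C3, C8 and N5. C3-C8 drops to a single bond in the same step, and N9-N4 drops to a single bond.

From these structures the forecaster reasoned that the barrier would depend on how much the three-nitrogen dipole must distort and on the gap between its frontier orbitals and those of ethylene. It expected this all-nitrogen dipole to be high in energy, easily bent and quick to react. The phenyl ring on N4 should spread the positive charge a little and raise the barrier slightly. Ethylene should add no complication of its own. For the overall energy, the forecaster reasoned that swapping a nitrogen-nitrogen pi bond and a carbon-carbon pi bond for two nitrogen-carbon sigma bonds should release energy. It thought the loss of charge separation should add to that. Closing the ring and losing conjugation with the phenyl ring should take back only a part.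

What follows is electronic energy at ωB97M-V/def2-TZVP on geometries from B3LYP-D3(BJ)/def2-SVP in the gas phase wherever nothing else is named, with each barrier counted from the separated molecules. The calculation gives the ring closure a 14.3 kcal/mol barrier in electronic energy above the separated molecules at ωB97M-V/def2-TZVP//B3LYP-D3(BJ)/def2-SVP in the gas phase. The blind forecast of 9.0 kcal/mol for the barrier in electronic energy above the separated molecules at ωB97M-V/def2-TZVP//B3LYP-D3(BJ)/def2-SVP in the gas phase came out 5.3 kcal/mol too low. Across the whole step, from the two molecules to the ring, the calculation finds a -40.9 kcal/mol reaction energy in electronic energy between the separate, relaxed molecules of the two sides at ωB97M-V/def2-TZVP//B3LYP-D3(BJ)/def2-SVP in the gas phase. The blind forecast of -46.0 kcal/mol for the reaction energy in electronic energy between the separate, relaxed molecules of the two sides at ωB97M-V/def2-TZVP//B3LYP-D3(BJ)/def2-SVP in the gas phase came out 5.1 kcal/mol too low.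

Zero-point energy is the energy of vibration that every molecule keeps even in its lowest state. Counting it brings us to a 16.3 kcal/mol barrier in electronic energy with zero-point energy above the separated molecules at ωB97M-V/def2-TZVP//B3LYP-D3(BJ)/def2-SVP in the gas phase. Enthalpy comes next, with a 15.3 kcal/mol barrier in enthalpy above the separated molecules at ωB97M-V/def2-TZVP//B3LYP-D3(BJ)/def2-SVP in the gas phase. Free energy then brings a 27.5 kcal/mol barrier in free energy (harmonic, 1 atm) above the separated molecules at ωB97M-V/def2-TZVP//B3LYP-D3(BJ)/def2-SVP in the gas phase. Changing the treatment of the low modes gives a 27.4 kcal/mol barrier in free energy (low modes after Grimme, 1 atm) above the separated molecules at ωB97M-V/def2-TZVP//B3LYP-D3(BJ)/def2-SVP in the gas phase. With the standard state changed, the saddle point stands at a 25.6 kcal/mol barrier in free energy (harmonic, 1 M) above the separated molecules at ωB97M-V/def2-TZVP//B3LYP-D3(BJ)/def2-SVP in the gas phase and a 25.6 kcal/mol barrier in free energy (low modes after Grimme, 1 M) above the separated molecules at ωB97M-V/def2-TZVP//B3LYP-D3(BJ)/def2-SVP in the gas phase.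

Now the same geometries at other levels. With the saddle point and the minima on both sides kept as optimised at B3LYP-D3(BJ)/def2-SVP, the barrier in electronic energy above the separated molecules in the gas phase comes to 9.6 kcal/mol at B3LYP-D3(BJ)/def2-SVP, 9.1 kcal/mol at B3LYP-D3(BJ)/6-31G(d), 14.3 kcal/mol at ωB97X-D/6-311+G(d,p), 12.5 kcal/mol at ωB97X-D/def2-SVP and 14.3 kcal/mol at ωB97M-V/def2-TZVP. In electronic energy in the gas phase, the change from B3LYP-D3(BJ)/def2-SVP to B3LYP-D3(BJ)/6-31G(d)//B3LYP-D3(BJ)/def2-SVP moves the barrier, counted from the separated molecules, by 0.5 kcal/mol, which counts as about the same. In electronic energy in the gas phase, the change from B3LYP-D3(BJ)/def2-SVP to ωB97X-D/def2-SVP//B3LYP-D3(BJ)/def2-SVP raises the barrier, counted from the separated molecules, by 2.9 kcal/mol. In electronic energy in the gas phase, the change from B3LYP-D3(BJ)/def2-SVP to ωB97X-D/6-311+G(d,p)//B3LYP-D3(BJ)/def2-SVP raises the barrier, counted from the separated molecules, by 4.6 kcal/mol.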